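The bonds to be made and broken are found by reading the labels across this reaction: `C[B:9](C)[C@@H:5]1[CH:7]=[CH:1][CH:6]=[C:3]1c1ccc(F)cc1>>C[B:9](C)[C@:3]1(c2ccc(F)cc2)[CH:5]=[CH:7][CH:1]=[CH:6]1`. As drawn, from left to right, this step is a [1,5]-sigmatropic shift of a boryl group around a cyclopentadiene ring. The bond to make is B9-C3 and the bond to break is B9-C5. Boron, B9, carries two methyl groups on each side of the arrow, and these stay on it, with its one ring carbon exchanged for another.

The reactant holds a five-membered carbon ring, with C5, C7, C1, C6 and C3 in that order round it and C3 joined back to C5. C5 is the one saturated ring carbon. It bears B9, one hydrogen and the ring neighbours C7 and C3, and its configuration is defined in the drawing. The double bonds of the ring are C1-C7 and C3-C6, linked by the single bond C6-C1. C7, C1 and C6 each bear one hydrogen. C3 bears a para-fluorophenyl group, and this group stays on C3 throughout the step, its own ring untouched. The hydrogen on C5 stays there as well.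

The five-membered ring stays whole, and C3 and C5 remain neighbours in it. Four of its bonds change in order. C5-C7 rises to a double bond, and C6-C1 rises to a double bond. C3-C6 drops to a single bond, and C1-C7 drops to a single bond.

New in the product is a saturated C3 bearing B9, the para-fluorophenyl group and the ring neighbours C5 and C6, with a diene made of the double bonds C5-C7 and C6-C1. C3 is an achiral centre, its two ring arms identical as drawn.

B3LYP-D3(BJ)/def2-SVP for energies, geometries and harmonic frequencies alike, an ideal gas at 298.15 K and 1 atm; in this class one molecule passes through the saddle point, and barriers count from the reactant at its lowest located minimum. A Gibbs free energy of activation adds to the electronic barrier the changes in zero-point energy, thermal enthalpy and, times minus the temperature, entropy. The barrier goes from 9.6 kcal/mol in electronic energy to 10.6 kcal/mol in free energy: by +1.0 kcal/mol. The entropy term alone comes to +1.7 kcal/mol: a single molecule keeps its translation and nearly all its rotation on the way to the saddle point. Four in five of 46 counted reactions of the class show a correction from +0.3 kcal/mol to +1.2 kcal/mol, median +0.8 kcal/mol; here it lies inside that range. What to try on a further reaction of the class: add 0.8 kcal/mol, allow a margin of 0.5 kcal/mol; at least four cases in five stayed inside that. This reaction's own sum, 10.4 kcal/mol, misses the computed 10.6 kcal/mol by 0.2 kcal/mol: inside the margin.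

How often such an estimate holds was counted on some computed cases of the class; for further cases it may hold less often.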